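In `[CH2:1]=[N+:6]=[N-:8]` three atoms form the reacting chain: the methylene carbon C1, the central nitrogen N6 with its formal positive charge, and the terminal nitrogen N8 with its formal negative charge. C1 bears two hydrogens and N8 bears no group. In `C[Si](C)(C)C[C:3]#[CH:9]` the triple bond joins C3 and C9. C3 bears a methylene group that carries the trimethylsilyl group, which places the silicon two bonds away from C3, and C9 bears one hydrogen. The two ends of the chain can meet the two ends of the triple bond in two ways, and each way forms two new bonds. On the substituted carbon at nitrogen path C1-C9 and N8-C3 form, as drawn in `[CH2:1]=[N+:6]=[N-:8].C[Si](C)(C)C[C:3]#[CH:9]>>C[Si](C)(C)C[C:3]1=[CH:9][CH2:1][N:6]=[N:8]1`. On the substituted carbon at carbon path C1-C3 and N8-C9 form, as drawn in `[CH2:1]=[N+:6]=[N-:8].C[Si](C)(C)C[C:3]#[CH:9]>>C[Si](C)(C)C[C:3]1=[CH:9][N:8]=[N:6][CH2:1]1`. Both products hold a five-membered ring, `C[Si](C)(C)C[C:3]1=[CH:9][CH2:1][N:6]=[N:8]1` on one side and `C[Si](C)(C)C[C:3]1=[CH:9][N:8]=[N:6][CH2:1]1` on the other. In both, C1-N6 drops to a single bond and the triple bond ends as a ring double bond. The rings differ in the ring neighbour of C3: N8 in the first and C1 in the second.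

The forecaster reasoned that the reaction would be a concerted cycloaddition with the orientation as the one open question. The forecaster pictured C1 as the electron-rich end of the chain and N8 as the electrophilic end. The forecaster reasoned that C9 should carry the larger unoccupied orbital coefficient of the triple bond (probably a mistake, as the donor silylmethyl group tends to put it on C3), and from this that the best orbital match would pair C1 with C9 and N8 with C3. The forecaster argued that positive character at C3 in an asynchronous transition state should gain from the carbon-silicon bond, and, mistakenly, that attack of C1 on C9 would create just that character; attack by the electron-rich end would instead build negative character at C3. The forecaster thought that the silylmethyl group would also prefer to sit beside the slim nitrogen terminus. The forecaster expected that the substituted carbon at nitrogen path would have the lower barrier. The forecaster reasoned that the alkyne was neither strongly polarized nor heavily substituted, and that this should keep the gap between the two barriers in check.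

The level is ωB97M-V/def2-TZVP//B3LYP-D3(BJ)/def2-SVP in the gas phase and the energies are given in electronic energy, unless something else is named; a barrier is counted from the separated molecules. As to the orientation, the blind forecast that the substituted carbon at nitrogen path would have the lower barrier holds: the barrier in electronic energy above the separated molecules at ωB97M-V/def2-TZVP//B3LYP-D3(BJ)/def2-SVP in the gas phase on the substituted carbon at nitrogen path, 17.1 kcal/mol, is lower than that on the substituted carbon at carbon path, 18.9 kcal/mol. The blind forecast of 2.0 kcal/mol for the gap by which the substituted carbon at nitrogen path would lie below the other, both barriers taken in electronic energy above the separated molecules at ωB97M-V/def2-TZVP//B3LYP-D3(BJ)/def2-SVP in the gas phase, came out 0.2 kcal/mol too large, which counts as a hit.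

Each orientation passes through its own saddle point, where the reacting atoms form a ring of five atoms. The next question is how far the two new bonds have come there. Bond orders are Wiberg bond orders in the IAO basis, at B3LYP-D3(BJ)/def2-SVP. The optimised structure for the first orientation has C1-C9 at 2.23 Å and N8-C3 at 2.39 Å at the transition state of the substituted carbon at nitrogen path. C1-C9 has covered 30% of the way to its product bond order, and N8-C3 has covered 21% of the way to its product bond order. The structure for the second orientation has C1-C3 at 2.24 Å and N8-C9 at 2.32 Å at the transition state of the substituted carbon at carbon path. C1-C3 has covered 30% of the way to its product bond order, and N8-C9 has covered 23% of the way to its product bond order. The transition state is early in both paths.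

Set side by side, the barrier in electronic energy above the separated molecules at ωB97M-V/def2-TZVP//B3LYP-D3(BJ)/def2-SVP in the gas phase of the substituted carbon at carbon path lies 1.8 kcal/mol above that of the substituted carbon at nitrogen path. On these numbers, the substituted carbon at nitrogen path is favoured over the substituted carbon at carbon path, of the paths computed. For the two ring products, the reaction energy in electronic energy between the separate, relaxed molecules of the two sides at ωB97M-V/def2-TZVP//B3LYP-D3(BJ)/def2-SVP in the gas phase on the substituted carbon at carbon path, -55.4 kcal/mol, is higher than that on the substituted carbon at nitrogen path, -56.8 kcal/mol. For the same two saddle points, the barrier in electronic energy above the separated molecules at B3LYP-D3(BJ)/def2-SVP in the gas phase on the substituted carbon at carbon path, 15.4 kcal/mol, is higher than that on the substituted carbon at nitrogen path, 13.5 kcal/mol.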